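The forecaster saw the structures, the bonds that change, the level and the medium. It saw no number of the calculation: no barrier, no distance, no bond order. I start where it started, with the drawing.

Here is the step: `C[C:8](C)=[S+:5][O-:9].c1cncc(C[C:3]#[CH:6])c1>>C[C:8]1(C)[S:5][O:9][CH:6]=[C:3]1Cc1cccnc1`.

As drawn, from left to right, this step is a 1,3-dipolar cycloaddition of a sulfine (a thiocarbonyl oxide) to an alkyne.

Partner A is `C[C:8](C)=[S+:5][O-:9]`, which bears S5, C8 and O9, and partner B is `[CH:6]#[C:3]Cc1cccnc1`, which bears C3 and C6.

I read partner A first. C8 carries two methyl groups and a double bond to S5. S5 bears a formal positive charge, and O9 bears a formal negative one. Now partner B. C3 is the internal alkyne carbon, and it carries the methylene that leads to the pyridine ring. C6 is the terminal alkyne carbon, with its hydrogen.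

Two bonds form: C8-C3 and O9-C6. I count the new ring: C8, S5, O9, C6, C3. That makes five atoms. C8-S5 drops to a single bond. C3-C6 drops to a double bond. In the product, C8 still carries both methyl groups, and S5 lies between C8 and O9. C6 keeps its hydrogen and binds O9. So the carbon with two methyl groups meets the carbon with the pyridine-bearing group.

Now the forecaster's reasoning. The forecaster reasoned that this pairing of the two more substituted ends would cost energy. It expected the carbon-carbon bond to stay long at the transition state. It expected the small oxygen to close in further on the terminal carbon. It guessed a distance for each of the two.

Next, the height. The forecaster judged that the alkyne would have no strong electron-withdrawing group to activate it. It expected an alkyne to be a less reactive partner than an alkene. It thought the double bond in the new ring would push the barrier upward. It guessed a height for the barrier from these points.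

One question remained: the position of the transition state. The forecaster reasoned that two new sigma bonds would make the step strongly exothermic. It concluded that the transition state should sit central on the path.

Now the calculation. I begin at the saddle point. It has a single imaginary frequency of 478i cm-1. C8-C3 makes up 53% of the stretching of the two forming bonds in the imaginary mode, and O9-C6 makes up 47% of the stretching of the two forming bonds in the imaginary mode. The path runs in one stage.

I check the carbon-carbon bond. The optimised structure has a C8-C3 distance of 2.31 Å at the transition state. The forecast of 2.35 Å for C8-C3 came out 0.04 Å too long, which counts as a hit.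

Now the bond to oxygen. The same structure has an O9-C6 distance of 2.05 Å. The forecast of 2.05 Å for O9-C6 came out exactly right, which counts as a hit.

For scale, I want the finished bonds. The path ends with a C8-C3 distance of 1.53 Å at the product end of the path and an O9-C6 distance of 1.35 Å.

Distances give me positions. I also want the bonding itself. By bond order is meant the Wiberg bond order in the IAO basis, by charge the IAO charge, at B3LYP-D3(BJ)/def2-SVP. The two new bonds show a bond order of 0.31 for C8-C3 at the transition state and a bond order of 0.35 for O9-C6. The bonds already drawn in the partners stand at a bond order of 1.30 for C8-S5, a bond order of 2.46 for C3-C6 and a bond order of 1.12 for S5-O9.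

Now I measure progress. C8-C3 has covered 32% of the way to its product bond order, and O9-C6 has covered 32% of the way to its product bond order. On average the two forming bonds stand at 32% of their change in bond order. At the transition state, C8-C3 and O9-C6 are about equally far along.

Where does that place the saddle point on the path? The blind forecast that the transition state would be central does not hold: the transition state is early.

Next I look at the electrons. Partner A offers the HOMO of partner A at -6.4 eV at B3LYP-D3(BJ)/def2-SVP and the LUMO of partner A at -1.8 eV at B3LYP-D3(BJ)/def2-SVP. Partner B offers the HOMO of partner B at -7.0 eV at B3LYP-D3(BJ)/def2-SVP and the LUMO of partner B at -0.8 eV at B3LYP-D3(BJ)/def2-SVP. I pair them crosswise. The gap from the HOMO of partner B to the LUMO of partner A at B3LYP-D3(BJ)/def2-SVP, 5.2 eV, is smaller than the gap from the HOMO of partner A to the LUMO of partner B at B3LYP-D3(BJ)/def2-SVP, 5.5 eV. Has charge moved between the partners? The saddle point has a net charge of -0.01 e on partner A at the transition state and a net charge of 0.01 e on partner B at the transition state.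

The energies remain. What follows is electronic energy at B3LYP-D3(BJ)/def2-TZVP on geometries from B3LYP-D3(BJ)/def2-SVP in the gas phase wherever nothing else is named, with each barrier counted from the separated molecules. Across the whole step, the calculation has a reaction energy of -40.8 kcal/mol in electronic energy between the separate, relaxed molecules of the two sides at B3LYP-D3(BJ)/def2-TZVP//B3LYP-D3(BJ)/def2-SVP in the gas phase.

And the climb to the saddle point? The calculation gives a barrier of 22.4 kcal/mol in electronic energy above the separated molecules at B3LYP-D3(BJ)/def2-TZVP//B3LYP-D3(BJ)/def2-SVP in the gas phase. The blind forecast of 21.0 kcal/mol for the barrier in electronic energy above the separated molecules at B3LYP-D3(BJ)/def2-TZVP//B3LYP-D3(BJ)/def2-SVP in the gas phase came out 1.4 kcal/mol too low, which counts as a hit.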